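`C[O:6][C@@:7](C)(O)/[N:1]=[C:8](/C)O`

Student: In this methoxy shift, what actually happens to the two carbon-oxygen bonds on the way across, and how high is the barrier?

Look at the ring in which everything takes place. The reacting atoms are O6, C7, N1 and C8, and at the transition state they form a ring of four atoms. The reactant is `C[O:6][C@@:7](C)(O)/[N:1]=[C:8](/C)O`. O6 is the oxygen of the methoxy group, and it is bonded to C7, a carbon that also bears a methyl group and a hydroxyl group. C7 is singly bonded to N1, and N1 is doubly bonded to C8, which bears a methyl group and a hydroxyl group of its own. The product is `C[O:6][C@:8](C)(O)/[N:1]=[C:7](/C)O`. Now the methoxy oxygen is on C8, and the double bond to nitrogen is on the side of C7. Reading the two drawings against each other gives the list of changes. C8-O6 forms. C7-O6 breaks. C8-N1 drops to a single bond, and C7-N1 rises to a double bond. The two carbons carry the same groups, so the methoxy group travels from one end of a three-atom chain to the other end.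

That leaves several things open. Where does O6 stand between its two carbons at different places along the path? Do the two bonds to O6 change together or one after the other? Where does the transition state lie, and how high is it?

Two conventions are needed to follow the path. For the energies, what follows is electronic energy at B3LYP-D3(BJ)/def2-SVP in the gas phase wherever nothing else is named, with each barrier counted from the minimum at the reactant end of the path. For the bonds, the bond orders are of Wiberg's kind, in the IAO basis.

Begin at the reactant end and look at the distance from O6 to each carbon: at 1% of the stretch of the path in which the bonds change the electronic energy at B3LYP-D3(BJ)/def2-SVP in the gas phase is 24.3 kcal/mol above the minimum at the reactant end of the path, with C8-O6 at 2.39 Å (bond order 0.02), C7-O6 at 1.53 Å (0.82).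

The next thing to ask is the sequence of the two bonds to O6. The calculation finds that along the path C7-O6 changes before C8-O6. Each bond has its own mark on the way: C7-O6 is half changed at 35% of the stretch of the path in which the bonds change, and C8-O6 is half changed at 59% of that stretch.

Where is the top of the path among these marks? In the computed path the transition state lies at 46% of that stretch.

Now move to the product side of the top and look at the same two distances again, asking which carbon holds the methoxy oxygen there: at 75% of the stretch of the path in which the bonds change the electronic energy at B3LYP-D3(BJ)/def2-SVP in the gas phase is 31.9 kcal/mol above the minimum at the reactant end of the path, with C8-O6 at 1.71 Å (bond order 0.69), C7-O6 at 2.30 Å (0.07).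

What remains is the height of the climb itself. The path's own saddle point gives a barrier of 43.4 kcal/mol in electronic energy above the minimum at the reactant end of the path at B3LYP-D3(BJ)/def2-SVP in the gas phase. A single-point energy on the same geometries gives a barrier of 48.1 kcal/mol in electronic energy above the minimum at the reactant end of the path at ωB97M-V/def2-TZVP//B3LYP-D3(BJ)/def2-SVP in the gas phase.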